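How much of this reaction can someone work out from the drawing alone, and how much needs the calculation?

Let us go through one case slowly. Begin with what the forecaster could see, and what not. It had the structures and the list of bonds that change, and it had no number from the calculation. The drawing was this: `[CH3:7][OH:8].CC(C)(c1ccccc1F)[CH:4]=[O:1]>>[CH2:7]=[O:8].CC(C)(c1ccccc1F)[CH2:4][OH:1]`.

The step drawn here, read from left to right, is an uncatalysed transfer of two hydrogens from an alcohol to a carbonyl group.

Partner A is `[CH3:7][OH:8]`, which bears H8, C7, O8 and H7, and partner B is `CC(C)([CH:4]=[O:1])c1ccccc1F`, which bears O1 and C4.

Now read the drawing atom by atom. In partner A, C7 carries H7 and O8 carries H8. In partner B, C4 is doubly bonded to O1 and singly bonded to a carbon with two methyl groups and a fluorinated benzene ring. H7 has to pass from C7 to C4, and H8 has to pass from O8 to O1. So H7-C7 and O8-H8 break, while H7-C4 and H8-O1 form. C4-O1 drops to a single bond, and C7-O8 rises to a double bond.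

From there the reasoning began. The forecaster reasoned that nothing external would activate either partner. It reasoned that the carbonyl would have to take up a hydride unaided and that methanol would have to release a proton unaided. The forecaster judged that C7 would be too weakly polarized to lose its hydrogen readily. The forecaster expected these demands to show in the barrier and committed to a figure for it. It expected H7-C7 and O8-H8 to be clearly stretched at the saddle point and guessed a length for each. The forecaster reasoned that the step would trade a substituted aldehyde for formaldehyde, the least stabilized carbonyl possible. It concluded that the exchange should run uphill and that the transition state should be late.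

Now take the calculation, item by item. In the calculation, the path runs in one stage.

Start at C7, where the optimised structures have H7-C7 measuring 1.11 Å at the reactant end of the path and H7-C7 measuring 1.35 Å at the transition state. The forecast of 1.38 Å for H7-C7 was 0.03 Å too long, which counts as a hit.

Move to O8, where the computed structures have O8-H8 measuring 0.97 Å at the reactant end of the path and O8-H8 measuring 1.19 Å at the transition state. The forecast of 1.20 Å for O8-H8 was 0.01 Å too long, which counts as a hit.

On the receiving side, the saddle point has H7-C4 measuring 1.34 Å and H8-O1 measuring 1.20 Å. Next come H7-C4 measuring 1.11 Å at the product end of the path and H8-O1 measuring 0.97 Å.

How far along is the passage at its saddle point? For that we need one definition: by bond order is meant the Wiberg bond order in the IAO basis, by charge the IAO charge, at B3LYP-D3(BJ)/def2-SVP. For the two forming bonds, the bond order of H7-C4 at the transition state, 0.47, and that of H8-O1, 0.43, are about the same. For the two breaking bonds, the bond order of H7-C7 at the transition state, 0.46, and that of O8-H8, 0.44, are about the same. The two carbon-oxygen bonds carry a C7-O8 bond order of 1.34 at the transition state and a C4-O1 bond order of 1.32. On average the four forming and breaking bonds stand at 50% of their change in bond order. At the transition state, H7-C4, H8-O1, H7-C7 and O8-H8 are about equally far along. The blind forecast that the transition state would be late does not hold: the saddle point is central.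

What about charge? Here partner A has given up 0.21 e of charge at the transition state, and partner B has taken up 0.21 e of charge at the transition state. Within partner B, the oxygen carries a charge of -0.37 e on O1 at the reactant end of the path and then a charge of -0.48 e on O1 at the transition state.

Energy is the remaining question, and it needs its ground rules: the level is ωB97X-D/def2-SVP//B3LYP-D3(BJ)/def2-SVP in the gas phase and the energies are given in electronic energy, unless something else is named; a barrier is counted from the complex of the two partners. For the whole step, the calculation has a reaction energy in electronic energy between the minima at the two ends of the path at ωB97X-D/def2-SVP//B3LYP-D3(BJ)/def2-SVP in the gas phase that comes to 3.2 kcal/mol.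

Taking the partners apart at the saddle point, the 47.2 kcal/mol of electronic energy to distort partner A, the 19.7 kcal/mol of electronic energy to distort partner B and the electronic interaction energy of -44.9 kcal/mol between them add up to the barrier of 22.0 kcal/mol in electronic energy above the separated molecules at B3LYP-D3(BJ)/def2-SVP in the gas phase.

The passage itself carries a 35.3 kcal/mol barrier in electronic energy above the complex of the two partners at ωB97X-D/def2-SVP//B3LYP-D3(BJ)/def2-SVP in the gas phase. The blind forecast of 47.0 kcal/mol for the barrier in electronic energy above the complex of the two partners at ωB97X-D/def2-SVP//B3LYP-D3(BJ)/def2-SVP in the gas phase was 11.7 kcal/mol too high.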